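What could the forecaster see, and what not? It saw the structures and the bonds that change, and no number of any kind. The step as drawn is `CC(C)O[C:8]1=[CH:5][C@@:1](C)([C:6](C)=O)[CH:4]=[CH:2]1>>CC(C)O[C:8]1=[CH:2][CH:4]=[C:1](C)[C@@H:5]1[C:6](C)=O`. What can be read from that drawing? The ring has five carbons: C1, C4, C2, C8 and C5. C1 carries a methyl group and the acetyl group, whose carbonyl carbon is C6, and C8 carries the isopropoxy group. On the left, the ring double bonds are C5-C8 and C2-C4. C6-C1 breaks and C6-C5 forms. C1-C4 and C8-C2 rise to double bonds, while C5-C8 and C2-C4 drop to single bonds. C1 ends with its methyl group on a double bond, and C5 ends with its hydrogen and the acetyl group. As drawn, from left to right, this step is a [1,5]-sigmatropic shift of an acyl group around a cyclopentadiene ring.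

From these structures the forecaster argued that the acyl carbon would bridge C1 and C5 at the saddle point. It reasoned that the product should be the more stable side, with the methyl group on an alkene carbon and a more substituted diene conjugated to the alkoxy group. The saddle point should then come early, before the midpoint of the path. The forecaster concluded that C6-C1 would still be shorter than C6-C5 there. For the height of the path, the forecaster assumed a plain acetyl shift on cyclopentadiene as its yardstick. It reasoned that an acyl group should migrate more easily than a methyl group, since its carbonyl could interact with the ring fragment. It judged that the isopropoxy group, as a donor, would lower the barrier further, and that relief at the quaternary centre would do the same.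

What has to be known before anything else is the shape of the path. The path has a single stage. The saddle point carries a single imaginary frequency of 548i cm-1. In that motion, C6-C5 makes up 52% of the stretching of the two forming and breaking bonds in the imaginary mode, and C6-C1 makes up 48% of the stretching of the two forming and breaking bonds in the imaginary mode.

How long are the two partial bonds? The starting structure has C6-C1 at 1.55 Å at the reactant end of the path, and the saddle point has C6-C1 at 1.91 Å at the transition state. The forecast of 2.05 Å for C6-C1 was 0.14 Å too long, which counts as a hit. For the forming bond, the optimised structure has C6-C5 at 1.90 Å, and the other end of the path has C6-C5 at 1.54 Å at the product end of the path. The blind forecast of 2.20 Å for C6-C5 at the transition state was 0.30 Å too long. C6-C5 at the transition state, 1.90 Å, and C6-C1, 1.91 Å, are about the same.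

Length alone leaves open how far the electrons have moved, and that needs two further measures. By bond order is meant the Wiberg bond order in the IAO basis, by charge the IAO charge, at B3LYP-D3(BJ)/def2-SVP. What happens to the charges on the atoms of the shift? C6 goes from C6 with a charge of 0.39 e at the reactant end of the path to C6 with a charge of 0.38 e at the transition state. Next comes C1 with a charge of -0.01 e at the reactant end of the path, beside C1 with a charge of -0.02 e at the transition state. Then comes C5 with a charge of -0.24 e at the reactant end of the path, beside C5 with a charge of -0.21 e at the transition state.

And the bonds themselves? The two partial bonds show a C6-C5 bond order of 0.44 and a C6-C1 bond order of 0.45. Around the ring, the calculation has a C1-C4 bond order of 1.30 and a C8-C2 bond order of 1.33. The other two ring bonds come to a C5-C8 bond order of 1.29 and a C2-C4 bond order of 1.47. How far along is the step at the saddle point? C6-C5 stands at 46% of its change in bond order, and C6-C1 stands at 53% of its change in bond order. The two forming and breaking bonds have made 49% of their change in bond order on average, with a synchronicity of 0.93 at the transition state. The blind forecast that the transition state would be early does not hold: the saddle point is central.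

That leaves the energies. For what follows, energies are given in electronic energy at ωB97M-V/def2-TZVP//B3LYP-D3(BJ)/def2-SVP in the gas phase, unless something else is named, and a barrier is counted from the minimum at the reactant end of the path. How do the two ends of the path compare? The calculation arrives at a reaction energy in electronic energy between the minima at the two ends of the path at ωB97M-V/def2-TZVP//B3LYP-D3(BJ)/def2-SVP in the gas phase that comes to -4.5 kcal/mol. And how high is the saddle point? The computed answer is a barrier of 25.7 kcal/mol in electronic energy above the minimum at the reactant end of the path at ωB97M-V/def2-TZVP//B3LYP-D3(BJ)/def2-SVP in the gas phase. The blind forecast of 19.0 kcal/mol for the barrier in electronic energy above the minimum at the reactant end of the path at ωB97M-V/def2-TZVP//B3LYP-D3(BJ)/def2-SVP in the gas phase was 6.7 kcal/mol too low.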